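Let me look at what is drawn: `[c:8]1(c2c(ccc1NC(=O)Nc1c(cccc1)F)CCCS2(=O)=O)[O-:6].C=C[CH2:1][Br:5]>>c1c(F)c(NC(Nc2[c:8]([O:6][CH2:1]C=C)c3c(CCCS3(=O)=O)cc2)=O)ccc1.[Br-:5]`. The forecaster thought at once of O6 attacking C1 from the back. The drawing shows a halide displacement at carbon by an aryloxide.

I read the drawing for myself. O6 carries the negative charge and sits on C8 of a benzene ring. One neighbour of C8 bears a urea group. The other neighbour bears the sulfur of a sulfone group, and that sulfur belongs to a second ring of six atoms. C1 is the methylene carbon between the alkene and Br5. O6-C1 forms. C1-Br5 breaks. Those are my two bonds, and I will ask about each one.

Now the barrier. The forecaster judged this oxide a poor nucleophile for an anion. The forecaster reasoned that the sulfone group and the ring would draw charge from O6. That should lower the energy of the oxide. Attack should give up part of that gain, so the barrier should be higher than for a simple alkoxide. The forecaster argued that the allyl group would work the other way. Its alkene should overlap with the bonds being made and broken at the saddle point. Bromide should also be a good leaving group. The forecaster weighed these pulls and settled on one figure for the barrier.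

Next, the geometry. The forecaster reasoned that a stabilised nucleophile and a good leaving group would give a moderately advanced transition state. It expected C1-Br5 to be appreciably stretched. It expected O6-C1 to be partly formed. I have both lengths in mind, so I turn to the calculation.

A neural network potential named OrbMol v2 provided the energies and structures. Gas-phase free energy (298 K, 1 atm, low modes treated after Grimme) is meant, counted from the complex of the two partners, unless said otherwise.

I take the energy now. The climb comes out as an 18.7 kcal/mol barrier. The blind forecast of 14.0 kcal/mol for the barrier came out 4.7 kcal/mol too low. A single starting conformer underlies the barrier.

On to the bonds. Bond orders (Wiberg) and charges were taken from GFN2-xTB.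

I begin with the forming bond. The computed saddle point shows O6-C1 measuring 1.97 Å at the saddle point. The forecast of 2.02 Å for O6-C1 was 0.05 Å too long. The product side has O6-C1 of length 1.45 Å at the product end of the path. The saddle point carries a bond order of 0.35 for O6-C1 at the saddle point, and the link from the ring to the oxygen shows a bond order of 1.29 for C8-O6.

What about charge on the two partners? The substrate has given up charge at the saddle point, and the allyl bromide has taken up charge at the transition state.

Now the breaking bond. The reactant side has C1-Br5 of length 1.97 Å at the reactant end. The saddle point shows a bond order of 0.39 for C1-Br5 at the saddle and a C1-Br5 distance of 2.58 Å at the transition state. The guess of 2.36 Å for C1-Br5 lay 0.22 Å too short. The potential was fitted to ωB97M-V/def2-TZVPD.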